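Groups at the reacting atoms, from the drawing: `C[C:3]1=[CH:9][S:8][C@H:4]1F>>C/[C:3]([CH:9]=[S:8])=[CH:4]\F`. As drawn, from left to right, this step is a four-electron ring opening of a 2H-thiete. The reactant is a four-membered ring of C3, C9, S8 and C4. C4 is a drawn stereocentre: it carries fluorine and one hydrogen, and it is bonded to the ring sulfur S8. Its other ring neighbour, C3, carries a methyl group and has a double bond to C9, which carries one hydrogen. The product is an open chain, with a thioaldehyde at C9 joined through C3 to a fluoroalkene end at C4. S8-C4 breaks. C9-C3 drops to a single bond. S8-C9 rises to a double bond. C3-C4 rises to a double bond as well, and across it, as drawn, the fluorine stands cis to the methyl group. The level is B3LYP-D3(BJ)/def2-SVP throughout, and the kind of energy is electronic; every barrier is taken from the reactant at its lowest located minimum; a solvent model enters by single points alone, on the geometries optimised in the gas phase. For this step the calculation gives a barrier of 16.3 kcal/mol in the gas phase and of 16.1 kcal/mol in a conductor-like polarizable continuum model of toluene: the change of medium shifts the barrier by -0.2 kcal/mol. Across the 106 steps counted in this class, a median shift of -0.6 kcal/mol is found, and a span of -1.1 kcal/mol to -0.1 kcal/mol for eight of ten; this step is one of the counted; it lies within that span. Turning to a further step of this class, its barrier in the gas phase less 0.6 kcal/mol stands for the one in the conductor-like model of toluene; the margin on that is 0.5 kcal/mol (so far does the span reach from its median); what the margin covers is the shift's spread among the counted steps, not a model's error; with 0.5 kcal/mol of margin on 0.6 kcal/mol, eight cases of ten share the sign of the shift, while its size runs from -1.1 kcal/mol to -0.1 kcal/mol: which way is settled, how far is not. For the step at hand, 16.3 kcal/mol less 0.6 kcal/mol gives 15.7 kcal/mol; the calculation in the conductor-like model of toluene gives 16.1 kcal/mol, and that leaves 0.4 kcal/mol, inside the margin; without the 0.6 kcal/mol of the rule the gap is 0.2 kcal/mol, the smaller of the two: here the 0.6 kcal/mol takes the estimate further off.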